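`N#CC[N:3]=[N+:8]=[N-:6].CO/[CH:1]=[CH:7]\C>>CO[C@H:1]1[N:3](CC#N)[N:8]=[N:6][C@H:7]1C`

`N#CC[N:3]=[N+:8]=[N-:6].C/[CH:7]=[CH:1]\C#N>>C[C@H:7]1[N:6]=[N:8][N:3](CC#N)[C@H:1]1C#N`

As drawn, from left to right, either reaction is a 1,3-dipolar cycloaddition of an azide to an alkene.

The methoxy member and the cyano member share the azide `N#CC[N:3]=[N+:8]=[N-:6]`, a chain of three nitrogen atoms N3, N8 and N6, with a cyanomethyl group on N3, a formal positive charge on N8 and a formal negative charge on N6. They also share the frame of the alkene: a double bond C1-C7 in which C7 carries a methyl group and one hydrogen, and C1 carries one hydrogen and the group that varies. In the methoxy member that group is a methoxy group, joined to C1 through its oxygen, as in `C/[CH:7]=[CH:1]\OC`; in the cyano member it is a cyano group, joined to C1 through its carbon, as in `C/[CH:7]=[CH:1]\C#N`. In both reactions two bonds form: N3-C1 and N6-C7. C1 is one end of the new bond N3-C1, so the varied group sits directly on an atom that gains a bond. No bond breaks as drawn; C1-C7 drops to a single bond and N3-N8 drops to a single bond. Each product is a five-membered ring of N3, N8, N6, C7 and C1, free of formal charges, with the cyanomethyl group on N3, the methyl group on C7 and the varied group on C1.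

For either member a barrier is the height above the separated molecules; all barriers here come from one level, B3LYP-D3(BJ)/def2-SVP, in the gas phase; the geometries come from B3LYP-D3(BJ)/def2-SVP for both kinds of energy, the harmonic frequencies from the same level; which barrier is the lower is said only for gaps over 1.0 kcal/mol; the zero-point-corrected energy is the electronic energy plus the zero-point energy of the harmonic vibrations.

In electronic energy, the methoxy member has a barrier of 9.0 kcal/mol and the cyano member one of 14.1 kcal/mol: the two lie 5.1 kcal/mol apart, and the methoxy member has the lower barrier.

In the zero-point-corrected energy the barrier is 10.1 kcal/mol for the methoxy member and 15.2 kcal/mol for the cyano member, a gap of 5.1 kcal/mol with the methoxy member as the lower.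

With the change of the kind of energy the methoxy member's barrier moves by +1.1 kcal/mol and the cyano member's by +1.1 kcal/mol: taken as the cyano member's barrier less the methoxy member's, the gap is +5.1 kcal/mol before the change and after, the same to the tenth.

Taking the counted pairs of the class together, 837 pairs of 758 reactions, barriers move by 1.2 kcal/mol in the median, gaps by 0.1 kcal/mol, each taken without its sign; in eight of ten pairs the gap moves by 0.2 kcal/mol at most; taken over the 487 pairs whose gap is called in electronic energy: the same order in the zero-point-corrected energy in 466, the other order in none, too close to call in 21; the class's count takes in this pair too.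

Where a further pair of the class comes in, the estimate of the gap in the zero-point-corrected energy is the gap in electronic energy, to within 0.2 kcal/mol in eight cases of ten; the barriers themselves move at least twice as far: 1.2 kcal/mol in the median against 0.1 kcal/mol; what is counted is what the change of the kind of energy does to a pair's gap, not the error of the harmonic treatment.

This pair's own move of the gap, 0.0 kcal/mol, lies within the 0.2 kcal/mol that covers eight cases of ten; and the order stands: the lower barrier is the methoxy member's in electronic energy and in the zero-point-corrected energy.

How often such an estimate holds was counted on some computed cases of the class; for further cases it may hold less often.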